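What stays the same on both sides of this step is the whole bonding pattern, with every atom keeping its neighbours and its label: `O=C(O)C[O:7][CH:4]1[CH2:1][CH2:3][N:5]([CH2:6]CN(C(=O)c2ccccc2)c2ccccc2)[CH2:8][CH2:2]1`. The motion is a piperidine ring moving out of its chair. The ring runs C1-C3-N5-C8-C2-C4 and closes through the bond from C4 back to C1, which places N5 and C4 opposite each other. OrbMol v2 (a neural network potential) gave both geometries and energies. The ring holds four methylene carbons: C1 and C2 flank C4, while C3 and C8 flank N5. Each of the opposite atoms bears a substituent. On C4, the ether oxygen O7 leads to a methylene carbon and then a carboxylic acid group. On N5, the methylene carbon C6 opens an ethylene chain that ends at an amide nitrogen bearing a phenyl ring and a benzoyl group. N5 is thus a tertiary amine nitrogen, bonded to C3, C8 and C6, and both arms ride on the ring as it folds.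

The drawing leaves several matters open. Where do the substituents stand at the start of the path? C6 on N5 is equatorial and O7 on C4 is axial in the starting chair. Is this starting chair the lower of the available chairs? The path starts from this chair, which need not be the lower one. What shapes do the end points of the step take? The ring sets out as a chair and ends as a twist-boat. Does the geometry at N5 change along the way? The angle sum at N5 is about 335° in the chair, 331° in the transition state and about 335° in the twist-boat. How far does the ring pucker change between the three points? In the chair the total pucker of the ring is 0.58 Å, at the saddle point 0.59 Å, in the twist-boat 0.80 Å. The potential stands in for ωB97M-V in def2-TZVPD. The energy profile of the motion can now be read in order, starting from the chair. Barriers start from the first minimum, in gas-phase electronic energy. The step begins with a climb of 11.1 kcal/mol to the saddle point. The path was traced from one starting conformer. The second minimum sits 5.6 kcal/mol above the first. From the twist-boat, the path carries a return barrier of 5.5 kcal/mol. The walk ends at that minimum. The inverted chair lies beyond this step and was not calculated.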